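`C=[C:5]1C=[C:4]1[CH:7]=[N+:8]=[C-:1]C`

Bonds to make and break come before anything else. C1-C5 forms. C5-C4 breaks. I read both off the labelled reaction, `C=[C:5]1C=[C:4]1[CH:7]=[N+:8]=[C-:1]C>>C=[C:5]1C=[C:4]=[CH:7][N:8]=[C:1]1C`.

Now the starting structure, `C=[C:5]1C=[C:4]1[CH:7]=[N+:8]=[C-:1]C`. C5 and C4 sit in a three-membered ring. C5 carries a methylene group outside that ring. C4 carries the chain: C7, then N8 with the formal positive charge, then C1 with the formal negative charge and a methyl group. I walk from C1 back to C5: C1, N8, C7, C4, C5. C1 is the chain's end, and C5 is the ring atom next to the chain's anchor.

What happens when the bond list is applied? C5 is handed from C4 to C1. The small ring is gone. A six-membered ring appears in `C=[C:5]1C=[C:4]=[CH:7][N:8]=[C:1]1C`. I check it: C5, the unlabelled ring carbon, C4, C7, N8, C1, back to C5. Six atoms, good. The formal charges are gone in the drawing as well. C4 now has a double bond on each side, and C7-N8 drops from a double to a single bond. The methylene group stays on C5, the methyl group stays on C1.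

That settles the connectivity. I commit to it and move on to energies. I need a convention here: unless something else is named, an energy here is an electronic energy at B3LYP-D3(BJ)/def2-SVP in the gas phase, and a barrier is counted from the minimum at the reactant end of the path.

How high is the saddle point of this step? What does the step give back at the product end? For the climb, the optimised structures yield a barrier in electronic energy above the minimum at the reactant end of the path at B3LYP-D3(BJ)/def2-SVP in the gas phase that comes to 40.7 kcal/mol. Between the two ends I find a reaction energy of -25.6 kcal/mol in electronic energy between the minima at the two ends of the path at B3LYP-D3(BJ)/def2-SVP in the gas phase.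

Next question. What does the barrier read at the other levels, each taken as a single point on these same structures? I start with the relative by name, the one that leaves the dispersion term out. There the computed answer is a barrier in electronic energy above the minimum at the reactant end of the path at B3LYP/def2-SVP//B3LYP-D3(BJ)/def2-SVP in the gas phase that comes to 43.6 kcal/mol. The end-to-end value comes out as a reaction energy of -22.1 kcal/mol in electronic energy between the minima at the two ends of the path at B3LYP/def2-SVP//B3LYP-D3(BJ)/def2-SVP in the gas phase. On the term itself: at B3LYP-D3(BJ)/def2-SVP, in electronic energy, the D3(BJ) dispersion term lowers the barrier, counted from the minimum at the reactant end of the path, by 2.9 kcal/mol.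

Now the remaining level. The single points there deliver a barrier in electronic energy above the minimum at the reactant end of the path at M06-2X/def2-TZVP//B3LYP-D3(BJ)/def2-SVP in the gas phase that comes to 40.9 kcal/mol. For the two ends they deliver a reaction energy of -23.5 kcal/mol in electronic energy between the minima at the two ends of the path at M06-2X/def2-TZVP//B3LYP-D3(BJ)/def2-SVP in the gas phase. How does that barrier stand against the geometry's own level? As computed, in electronic energy in the gas phase, the change from B3LYP-D3(BJ)/def2-SVP to M06-2X/def2-TZVP//B3LYP-D3(BJ)/def2-SVP moves the barrier, counted from the minimum at the reactant end of the path, by 0.2 kcal/mol, which counts as about the same.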